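The forecaster saw the structures, the bonds that change, the level and the medium; it saw no number of the calculation. Every length and energy in its forecast rests on reasoning from the drawings alone. The step is drawn as `CCC(=O)[N-:7][N+:4](C)=[CH2:8].FC(F)[C:1]#[CH:2]>>CCC(=O)[N:7]1[N:4](C)[CH2:8][CH:2]=[C:1]1C(F)F`. The step drawn here, read from left to right, is a 1,3-dipolar cycloaddition of an azomethine imine to an alkyne. Partner A is `[CH2:8]=[N+:4](C)[N-:7]C(=O)CC`, which bears N4, N7 and C8, and partner B is `[CH:2]#[C:1]C(F)F`, which bears C1 and C2.

In partner A the central atom N4 bears a methyl group and a formal positive charge, and it is doubly bonded to the methylene carbon C8. N7, the other end of the three-atom unit, bears a formal negative charge and a propanoyl group. In partner B, C1 bears the difluoromethyl group and C2 is the terminal alkyne carbon, with one hydrogen. C8-C2 and N7-C1 are the bonds that form. C8-N4 drops to a single bond in the product, and the triple bond C2-C1 is drawn as a double bond there. The product is drawn with a five-membered ring. In that ring N4 and N7 stand next to each other, joined by the bond they already share.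

The forecaster reasoned that the acyl group would pull electron density off N7, and that the methylene end C8 would stay the more reactive terminus. It reasoned that the difluoromethyl group would make C1 the better acceptor for the nitrogen, which is probably mistaken, as such a group usually makes the terminal carbon C2 the better acceptor. The forecaster expected N7-C1 to be the longer of the two forming bonds at the transition state. The forecaster reasoned that turning two pi bonds into two sigma bonds would make the step strongly exothermic in electronic energy. The transition state should stand central, midway between the two ends of the path. The forecaster assumed that bending the alkyne and a partial loss of conjugation in the dipole would set the barrier.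

Now the saddle point itself. The optimised structure has a single imaginary frequency of 330i cm-1, and the path runs in one stage. At the carbon end it shows C8-C2 at 2.20 Å at the transition state. The forecast of 2.20 Å for C8-C2 is exactly the calculated value and counts as a hit. On the nitrogen side stands N7-C1 at 2.38 Å. The forecast of 2.42 Å for N7-C1 is 0.04 Å longer than the calculated value and counts as a hit. For scale, the new bonds of the finished ring come out as C8-C2 at 1.51 Å at the product end of the path and N7-C1 at 1.41 Å.

How far have the bonds come at this point? The charges are IAO charges and the bond orders are of Wiberg's kind, in the IAO basis, at B3LYP-D3(BJ)/def2-SVP. The saddle point carries C8-C2 with a bond order of 0.31 at the transition state and N7-C1 with a bond order of 0.22. Beside them stand C8-N4 with a bond order of 1.44 and C2-C1 with a bond order of 2.55. Counted between the two ends of the path, C8-C2 stands at 31% of its change in bond order, and N7-C1 stands at 20% of its change in bond order. On average the two forming bonds stand at 25% of their change in bond order, with a synchronicity of 0.80 at the transition state. The blind forecast that the transition state would be central does not hold: the saddle point is early.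

Next, the frontier orbitals of the separate reactants. The calculation sets the HOMO of partner A at -6.0 eV at B3LYP-D3(BJ)/def2-SVP and the LUMO of partner A at -1.7 eV at B3LYP-D3(BJ)/def2-SVP. Opposite them lie the HOMO of partner B at -8.5 eV at B3LYP-D3(BJ)/def2-SVP and the LUMO of partner B at -0.1 eV at B3LYP-D3(BJ)/def2-SVP. Pairing the occupied orbital of one reactant with the empty orbital of the other gives two gaps, and the gap from the HOMO of partner A to the LUMO of partner B at B3LYP-D3(BJ)/def2-SVP, 5.9 eV, is smaller than the gap from the HOMO of partner B to the LUMO of partner A at B3LYP-D3(BJ)/def2-SVP, 6.8 eV.

The energies remain. Unless something else is named, an energy here is an electronic energy at ωB97M-V/def2-TZVP on geometries from B3LYP-D3(BJ)/def2-SVP in the gas phase and a barrier is counted from the separated molecules. Reaching the saddle-point shape takes work from each partner, and the electronic distortion energy of partner B at B3LYP-D3(BJ)/def2-SVP in the gas phase, 9.0 kcal/mol, is smaller than that of partner A, 11.8 kcal/mol. Opposite this cost stands an electronic interaction energy of -16.9 kcal/mol between the two distorted partners at the transition state at B3LYP-D3(BJ)/def2-SVP in the gas phase. Between the two ends of the step lies a reaction energy that comes to -68.3 kcal/mol in electronic energy between the separate, relaxed molecules of the two sides at ωB97M-V/def2-TZVP//B3LYP-D3(BJ)/def2-SVP in the gas phase. Last comes the barrier. Level after level on the same structures (the saddle point and the minima on both sides, from B3LYP-D3(BJ)/def2-SVP), the barrier in electronic energy above the separated molecules in the gas phase reads 3.8 kcal/mol at B3LYP-D3(BJ)/def2-SVP, 8.4 kcal/mol at B3LYP-D3(BJ)/def2-TZVP, 6.9 kcal/mol at PBE0-D3(BJ)/def2-TZVP, 6.7 kcal/mol at ωB97X-D/def2-SVP and 9.7 kcal/mol at ωB97M-V/def2-TZVP. The blind forecast of 16.0 kcal/mol for the barrier in electronic energy above the separated molecules at ωB97M-V/def2-TZVP//B3LYP-D3(BJ)/def2-SVP in the gas phase lies 6.3 kcal/mol over the calculated value.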